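Seeing `C1CC1[NH2+:6][BH3-:9].C/[N:4]=[CH:3]/c1ccoc1>>C1CC1[NH:6][BH2:9].C[NH:4][CH2:3]c1ccoc1`, the forecaster thought of a hydride leaving boron and a proton leaving nitrogen in one event. The step drawn here, read from left to right, is a transfer of two hydrogens from an amine borane to an imine. Partner A is `[BH3-:9][NH2+:6]C1CC1`, which bears H9, N6, H6 and B9, and partner B is `C/[N:4]=[CH:3]/c1ccoc1`, which bears C3 and N4.

In the drawing, N6 bears the cyclopropyl ring, H6 and B9, while B9 bears H9. N6 carries a formal positive charge and B9 a formal negative charge, and neither charge remains on the product side. In the other molecule, C3 bears the furan ring, N4 bears the methyl group, and a double bond joins the two. H6-N4 and H9-C3 form, H6-N6 and B9-H9 break, and C3-N4 drops to a single bond. Partner A gives up both hydrogens and partner B takes them up.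

The forecaster reasoned that H9 on boron would be hydridic and H6 on nitrogen protic. It reasoned that the two would be matched to the carbon and nitrogen ends of the imine. It expected the step to go easily for that reason. The forecaster thought the furan ring on C3 would make that carbon a little less electrophilic and would lift the barrier slightly. It also expected a cost in free energy for bringing two molecules together. The forecaster judged the step strongly exergonic and expected an early transition state. The forecaster expected H9 to run ahead of H6. It reasoned that H9-C3 would still be moderately stretched at the saddle point, while H6-N6 would be only slightly elongated.

What does the saddle point look like? The calculation locates a transition state with a single imaginary frequency of 1265i cm-1. Two distances frame the carbon end of the exchange: an H9-C3 distance of 1.11 Å at the product end of the path and an H9-C3 distance of 1.65 Å at the transition state. The forecast of 1.45 Å for H9-C3 was 0.20 Å too short. The nitrogen end of the exchange has an H6-N6 distance of 1.04 Å at the reactant end of the path and an H6-N6 distance of 1.32 Å at the transition state. The forecast of 1.15 Å for H6-N6 was 0.17 Å too short. For the remaining two bonds, the optimised structure has an H6-N4 distance of 1.26 Å and a B9-H9 distance of 1.33 Å.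

How far have the bonds come at that point? The charges are IAO charges and the bond orders are of Wiberg's kind, in the IAO basis, at B3LYP-D3(BJ)/def2-SVP. The bonds on their way in show a bond order of 0.48 for H6-N4 at the transition state and a bond order of 0.26 for H9-C3. The bonds on their way out show a bond order of 0.42 for H6-N6 and a bond order of 0.66 for B9-H9. The forecast that H9 would run ahead of H6 does not hold: these bond orders put H6 ahead. The link between the imine atoms stands at a bond order of 1.46 for C3-N4, and the link between boron and nitrogen at a bond order of 0.93 for B9-N6. Boron itself carries -0.36 e on B9 at the reactant end of the path and -0.26 e on B9 at the transition state. The four forming and breaking bonds have made 39% of their change in bond order on average, and the step shows a synchronicity of 0.85 at the transition state. The blind forecast that the transition state would be early holds: this is an early transition state.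

Now the energies. Unless something else is named, barriers are counted from the separated molecules and given in free energy (harmonic, 1 M), in the gas phase, at ωB97M-V/def2-TZVP//B3LYP-D3(BJ)/def2-SVP. What does it cost to bend each molecule into its saddle-point shape? Partner A needs 35.4 kcal/mol of electronic energy to distort partner A into its transition-state shape at B3LYP-D3(BJ)/def2-SVP in the gas phase. Partner B needs 9.8 kcal/mol of electronic energy to distort partner B into its transition-state shape at B3LYP-D3(BJ)/def2-SVP in the gas phase. Against these costs stands an electronic interaction energy of -36.7 kcal/mol between the two distorted partners at the transition state at B3LYP-D3(BJ)/def2-SVP in the gas phase. On the orbital side, the gap from the HOMO of partner A to the LUMO of partner B at B3LYP-D3(BJ)/def2-SVP, 6.3 eV, is smaller than the gap from the HOMO of partner B to the LUMO of partner A at B3LYP-D3(BJ)/def2-SVP, 6.9 eV. The full step comes with a -22.7 kcal/mol reaction energy at ωB97M-V/def2-TZVP//B3LYP-D3(BJ)/def2-SVP in the gas phase, in free energy (harmonic, 1 M), between the separate, relaxed molecules of the two sides.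

And how high is the climb? The first figure is a barrier of 8.4 kcal/mol at B3LYP-D3(BJ)/def2-SVP in the gas phase, in electronic energy, above the separated molecules. The figure for the step as a whole is a barrier of 22.9 kcal/mol at ωB97M-V/def2-TZVP//B3LYP-D3(BJ)/def2-SVP in the gas phase, in free energy (harmonic, 1 M), above the separated molecules. The blind forecast of 22.0 kcal/mol for the barrier in free energy (harmonic, 1 M) above the separated molecules at ωB97M-V/def2-TZVP//B3LYP-D3(BJ)/def2-SVP in the gas phase was 0.9 kcal/mol too low, which counts as a hit.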